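Which groups sit on or next to the reacting atoms in `Fc1c(F)c(F)c(C[C:4]#[CH:5])c(F)c1F.Cl[B:1](Cl)[Cl:9]>>Fc1c(F)c(F)c(C/[C:4](=[CH:5]/[Cl:9])[B:1](Cl)Cl)c(F)c1F`? As drawn, from left to right, this step is a haloboration of an alkyne, boron and the halogen adding to one side over four centres.

What does each molecule on the left bring? The alkyne `[CH:5]#[C:4]Cc1c(F)c(F)c(F)c(F)c1F` is terminal: C5 carries one hydrogen, and C4 carries a methylene group. That methylene group joins the triple bond to a six-membered benzene ring bearing five fluorine atoms. The ring carbon bonded to the methylene group has a fluorine-bearing carbon on each side. The partner `Cl[B:1](Cl)[Cl:9]` is boron trichloride: B1 carries three chlorine atoms, one of them labelled Cl9. Neither molecule carries a formal charge.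

What stands on the right? There is one molecule, the alkene `Fc1c(F)c(F)c(C/[C:4](=[CH:5]/[Cl:9])[B:1](Cl)Cl)c(F)c1F`. C4 carries the methylene group and B1, and B1 holds two chlorine atoms as a dichloroboryl group. C5 carries its hydrogen and Cl9. As drawn, B1 and Cl9 stand cis across C4-C5, and the methylene carbon stands trans to Cl9.

Which bonds differ between the two sides? C4-B1 is a new bond, joining the inner alkyne carbon to boron. C5-Cl9 is also new and sits at the terminal carbon. B1-Cl9 is lost, as Cl9 passes from boron to C5. C4-C5 is triple on the left and double on the right.

Each reaction energy is taken between the separate, relaxed molecules of the two sides; electronic energies in the gas phase are used throughout; the two levels differ in how the energy is computed, not in the structures: the geometries are those of B3LYP-D3(BJ)/def2-SVP. The reaction energy of this step is -15.9 kcal/mol at M06-2X/def2-TZVP, -17.5 kcal/mol at ωB97M-V/def2-TZVP: a shift of -1.6 kcal/mol. For this class (87 counted steps), the median shift is -1.3 kcal/mol, with eight of ten between -1.8 kcal/mol and -0.6 kcal/mol; this step is among those counted and lies inside that span. As to a further step of the class, the estimate of the reaction energy at ωB97M-V/def2-TZVP is the value at M06-2X/def2-TZVP less 1.3 kcal/mol, usually to within 0.7 kcal/mol, that span's farthest reach from its median; the margin is on the shift between the two levels alone, not on how accurate either level is; in this class the margin exceeds half of the median shift (0.7 kcal/mol against 1.3 kcal/mol): eight of ten counted steps shift the same way, by anything from -1.8 kcal/mol to -0.6 kcal/mol, so the rule gives the direction rather than the size. Worked on this step, -15.9 kcal/mol less 1.3 kcal/mol makes -17.2 kcal/mol; the calculation at ωB97M-V/def2-TZVP has -17.5 kcal/mol, 0.3 kcal/mol away, inside the margin; without the median shift the two values lie 1.6 kcal/mol apart.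

How often such an estimate holds was counted on some computed cases of the class; for further cases it may hold less often.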